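Before any number, what do the drawings alone say? In `Cl[c:4]1o[cH:3][cH:8][cH:9]1` a chlorine sits on C4, and C4 and C3 are the two carbons bonded to the ring oxygen of a five-membered ring; C3, C8 and C9 each carry a hydrogen. In `c1csc([CH:7]=[O:5])c1` the aldehyde carbon C7 is attached to a thiophene ring and doubly bonded to O5. The product `Cl[C@@:4]12O[C@@H:3]([CH:8]=[CH:9]1)[O:5][C@H:7]2c1cccs1` shows what must happen. C4-C7 forms, and C3-O5 forms. C7-O5 drops to a single bond, as do C4-C9 and C8-C3, while C9-C8 rises to a double bond. At the saddle point the reacting atoms form a ring of six atoms, and the approach is endo.

What has to be fixed before a barrier means anything? A convention: what follows is electronic energy at B3LYP-D3(BJ)/def2-SVP in the gas phase wherever nothing else is named, with each barrier counted from the separated molecules. Saddle point and minima were optimised at that level; every other level named below is a single point on those structures.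

How high is the climb at the geometry's own level? The calculation finds a barrier of 23.6 kcal/mol in electronic energy above the separated molecules at B3LYP-D3(BJ)/def2-SVP in the gas phase. And where does the product lie? The same level yields a reaction energy of 7.8 kcal/mol in electronic energy between the separate, relaxed molecules of the two sides at B3LYP-D3(BJ)/def2-SVP in the gas phase.

What part does the dispersion term play in that barrier? With the term left out, the result is a barrier of 32.5 kcal/mol in electronic energy above the separated molecules at B3LYP/def2-SVP//B3LYP-D3(BJ)/def2-SVP in the gas phase. Put as a shift, at B3LYP-D3(BJ)/def2-SVP, in electronic energy, the D3(BJ) dispersion term lowers the barrier, counted from the separated molecules, by 8.9 kcal/mol.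

Next question: what does another basis set do, with everything else kept? One choice brings a barrier of 22.9 kcal/mol in electronic energy above the separated molecules at B3LYP-D3(BJ)/6-31G(d)//B3LYP-D3(BJ)/def2-SVP in the gas phase. Against the reference, in electronic energy in the gas phase, the change from B3LYP-D3(BJ)/def2-SVP to B3LYP-D3(BJ)/6-31G(d)//B3LYP-D3(BJ)/def2-SVP moves the barrier, counted from the separated molecules, by 0.7 kcal/mol, which counts as about the same. The other choice comes out as a barrier of 27.8 kcal/mol in electronic energy above the separated molecules at B3LYP-D3(BJ)/def2-TZVP//B3LYP-D3(BJ)/def2-SVP in the gas phase. Here in electronic energy in the gas phase, the change from B3LYP-D3(BJ)/def2-SVP to B3LYP-D3(BJ)/def2-TZVP//B3LYP-D3(BJ)/def2-SVP raises the barrier, counted from the separated molecules, by 4.2 kcal/mol. For the product side this level has a reaction energy of 12.6 kcal/mol in electronic energy between the separate, relaxed molecules of the two sides at B3LYP-D3(BJ)/def2-TZVP//B3LYP-D3(BJ)/def2-SVP in the gas phase.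

What of the two remaining levels? For one of them, in electronic energy in the gas phase, the change from B3LYP-D3(BJ)/def2-SVP to PBE0-D3(BJ)/def2-TZVP//B3LYP-D3(BJ)/def2-SVP moves the barrier, counted from the separated molecules, by 0.7 kcal/mol, which counts as about the same. Its product side stands at a reaction energy of 3.5 kcal/mol in electronic energy between the separate, relaxed molecules of the two sides at PBE0-D3(BJ)/def2-TZVP//B3LYP-D3(BJ)/def2-SVP in the gas phase. For the other, in electronic energy in the gas phase, the change from B3LYP-D3(BJ)/def2-SVP to ωB97M-V/def2-TZVP//B3LYP-D3(BJ)/def2-SVP moves the barrier, counted from the separated molecules, by 0.9 kcal/mol, which counts as about the same. Its companion number is a reaction energy of 2.3 kcal/mol in electronic energy between the separate, relaxed molecules of the two sides at ωB97M-V/def2-TZVP//B3LYP-D3(BJ)/def2-SVP in the gas phase.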